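A: On seeing `C[C:5](=[CH2:7])[O:6][CH2:4]/[CH:1]=[CH:9]/c1cccc(C#N)c1>>C[C:5]([CH2:7][C@@H:9](c1cccc(C#N)c1)[CH:1]=[CH2:4])=[O:6]`, the forecaster reasoned that one six-membered cyclic array would carry the whole change.

B: What class of step is that?

A: The step drawn here, read from left to right, is a Claisen-type [3,3]-sigmatropic rearrangement of an allyl vinyl or allyl aryl ether, sulfide or amine.

B: Read me the structures.

A: O6 joins C5 to C4. C5 carries a methyl group and the methylene carbon C7. C4 is bonded to C1, C1 is double-bonded to C9, and C9 carries the meta-cyanophenyl ring. In the same step, C7-C9 is the new bond and O6-C4 breaks. C5-O6 rises to a double bond and C7-C5 drops to a single bond. C4-C1 rises to a double bond and C1-C9 drops to a single bond.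

B: How did the forecaster get from there to a barrier?

A: The forecaster expected the methyl on C5 to feed electron density into the enol ether and ease the formation of the carbonyl. That methyl should lower the barrier. It reasoned that the aryl ring on C9 would lose its conjugation as C9 turned tetrahedral. It expected this loss to push the barrier up. The forecaster assumed that the meta cyano group would do little to the rate.

B: And the boat arrangement?

A: The forecaster argued that the boat would add eclipsing and sit above the chair alternative. It inferred a single figure for the free-energy barrier from these effects.

B: What about the geometry?

A: The forecaster pictured a loose, somewhat dissociative saddle. It expected the aryl group on C9 to delocalize the radical-like character at that terminus and so allow a long forming bond. It expected the carbon-oxygen bond to be stretched beyond a normal ether bond and still be unsevered. The forecaster judged that both bonds would stand at a comparable stage and that the transition state would be central.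

B: Now the calculation. How high is the climb?

A: The level is ωB97M-V/def2-TZVP//B3LYP-D3(BJ)/def2-SVP in the gas phase, the energies are given in free energy (low modes after Grimme, 1 M) and a barrier is counted from the minimum at the reactant end of the path, unless something else is named. The climb comes out as a 34.0 kcal/mol barrier above the minimum at the reactant end of the path, in free energy (low modes after Grimme, 1 M) at ωB97M-V/def2-TZVP//B3LYP-D3(BJ)/def2-SVP in the gas phase. The blind forecast of 31.0 kcal/mol for the barrier in free energy (low modes after Grimme, 1 M) above the minimum at the reactant end of the path at ωB97M-V/def2-TZVP//B3LYP-D3(BJ)/def2-SVP in the gas phase turned out 3.0 kcal/mol too low.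

B: And the overall step?

A: The step carries a reaction energy that comes to -14.3 kcal/mol between the minima at the two ends of the path, in free energy (low modes after Grimme, 1 M) at ωB97M-V/def2-TZVP//B3LYP-D3(BJ)/def2-SVP in the gas phase. The path has a single stage.

B: Take the bond that breaks.

A: The computed structures have O6-C4 measuring 1.42 Å at the reactant end of the path and O6-C4 measuring 2.00 Å at the transition state. The forecast of 1.95 Å for O6-C4 turned out 0.05 Å too short, which counts as a hit.

B: And the new bond?

A: The computed path has C7-C9 measuring 1.55 Å at the product end of the path and C7-C9 measuring 2.43 Å at the transition state. The forecast of 2.35 Å for C7-C9 turned out 0.08 Å too short, which counts as a hit.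

B: How far has each bond come, and what do the atoms carry?

A: By bond order is meant the Wiberg bond order in the IAO basis, by charge the IAO charge, at B3LYP-D3(BJ)/def2-SVP. The pair on the oxygen is -0.34 e on O6 at the reactant end of the path and -0.44 e on O6 at the transition state. The pair on the carbon it parts from is -0.04 e on C4 at the reactant end of the path and -0.13 e on C4 at the transition state. The two bonds of the drawn change show a C7-C9 bond order of 0.28 and an O6-C4 bond order of 0.37. The carbonyl side shows a C5-O6 bond order of 1.40 and a C7-C5 bond order of 1.47. The allyl side shows a C4-C1 bond order of 1.45 and a C1-C9 bond order of 1.45.

B: As shares of the whole change?

A: C7-C9 stands at 29% of its change in bond order, and O6-C4 stands at 62% of its change in bond order. O6-C4 is further along than C7-C9 at the transition state. By this measure the two bonds are further apart in their progress than the forecast of a comparable stage implied. On average the two forming and breaking bonds stand at 45% of their change in bond order at the transition state.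

B: Where does that place the transition state?

A: The blind forecast that the transition state would be central holds: this is a central transition state.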